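Start with the frontier orbitals of the two molecules: partner A is `CC(=O)[CH:5]=[N+:6]=[N-:8]`, which bears C5, N6 and N8, and partner B is `[N:1]#[C:4]c1ncco1`, which bears N1 and C4. Partner A has the HOMO of partner A at -6.9 eV at B3LYP-D3(BJ)/def2-SVP and the LUMO of partner A at -2.2 eV at B3LYP-D3(BJ)/def2-SVP. Partner B has the HOMO of partner B at -7.7 eV at B3LYP-D3(BJ)/def2-SVP and the LUMO of partner B at -2.0 eV at B3LYP-D3(BJ)/def2-SVP. Which occupied orbital lies closest to an empty orbital on the other molecule? The gap from the HOMO of partner A to the LUMO of partner B at B3LYP-D3(BJ)/def2-SVP, 4.9 eV, is smaller than the gap from the HOMO of partner B to the LUMO of partner A at B3LYP-D3(BJ)/def2-SVP, 5.5 eV.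

The step as drawn is `CC(=O)[CH:5]=[N+:6]=[N-:8].c1coc([C:4]#[N:1])n1>>CC(=O)[C@@H:5]1[N:6]=[N:8][N:1]=[C:4]1c1ncco1`. The step drawn here, read from left to right, is a 1,3-dipolar cycloaddition of a diazo compound to a nitrile.

Which atoms take part? C5 is the carbon end of the diazo group, and it carries a hydrogen and the acetyl group. N8 is the terminal nitrogen of that group. C4 is the nitrile carbon, joined to the oxazole ring at the carbon between the ring oxygen and the ring nitrogen, and N1 is the nitrile nitrogen.

Which bonds have to change? Two bonds form, C5-C4 and N8-N1, and they close a ring of five atoms: C5, N6, N8, N1 and C4. In the product, C5-N6 is drawn as a single bond, while N6-N8 and C4-N1 are drawn as double bonds.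

Do the two new bonds arise in one passage over one saddle point, or does an intermediate stand between them? The path has a single stage.

How long are the new bonds at that saddle point? The optimised structure, with a single imaginary frequency of 475i cm-1, has lengths of 1.95 Å for C5-C4 and 2.27 Å for N8-N1 at the transition state. In the product the calculation has C5-C4 measuring 1.49 Å at the product end of the path and N8-N1 measuring 1.43 Å.

Which of the new bonds has come further? The charges are IAO charges and the bond orders are of Wiberg's kind, in the IAO basis, at B3LYP-D3(BJ)/def2-SVP. The saddle point carries a bond order of 0.46 for C5-C4 at the transition state and a bond order of 0.30 for N8-N1. Among the bonds already present in the reactants, it has a bond order of 1.16 for C5-N6, a bond order of 2.38 for C4-N1 and a bond order of 2.37 for N6-N8. C5-C4 stands at 46% of its change in bond order, and N8-N1 stands at 28% of its change in bond order. Along the path N8-N1 lags behind C5-C4.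

Where between reactants and product does the saddle point lie? The two forming bonds have made 37% of their change in bond order on average at the transition state, and this is an early transition state.

Which partner gives electrons on the way there? Partner A has given up 0.21 e of charge at the transition state, and partner B has taken up 0.21 e of charge at the transition state.

How high is the pass? The level is ωB97M-V/def2-TZVP//B3LYP-D3(BJ)/def2-SVP in the gas phase and the energies are given in electronic energy, unless something else is named; a barrier is counted from the separated molecules. The calculation finds a barrier in electronic energy above the separated molecules at ωB97M-V/def2-TZVP//B3LYP-D3(BJ)/def2-SVP in the gas phase that comes to 20.5 kcal/mol.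

What does a surrounding continuum do to that barrier? Going from the gas phase to the SMD (solvation model based on density) continuum model of acetonitrile at B3LYP-D3(BJ)/def2-SVP, in electronic energy, moves the barrier, counted from the separated molecules, by 0.2 kcal/mol, which counts as about the same.

And where does the step end? It closes with a -12.5 kcal/mol reaction energy in electronic energy between the separate, relaxed molecules of the two sides at ωB97M-V/def2-TZVP//B3LYP-D3(BJ)/def2-SVP in the gas phase.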